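A: Start with the drawn ketone `C[C:8]1=[C:9](Br)[CH2:3][C:1](=[O:2])[CH2:4]1`. C1 is the carbonyl carbon, double-bonded to O2, and it sits between two methylene carbons, C3 and C4. C3 is bonded to C9 and C4 is bonded to C8, and the double bond joins C8 and C9. That closes a five-membered ring. C8 carries a methyl group, and C9 carries a bromine atom.

B: And which bonds change?

A: The whole step is `C[C:8]1=[C:9](Br)[CH2:3][C:1](=[O:2])[CH2:4]1>>C[C:8]([C:9](Br)=[CH2:3])=[CH2:4].[C-:1]#[O+:2]`. C3-C1 breaks and C4-C1 breaks, and C1 leaves with O2 as carbon monoxide, with C1-O2 rising to a triple bond. In the remaining four-carbon chain, C3-C9 rises to a double bond, C8-C4 rises to a double bond, and C9-C8 drops to a single bond. What stays behind is the diene `C=C(C)C(=C)Br`.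

B: What varies along the series?

A: Only the group on C9. The other four reactants are `C[C:8]1=[C:9](C(F)(F)F)[CH2:3][C:1](=[O:2])[CH2:4]1`, `C[C:8]1=[C:9](C)[CH2:3][C:1](=[O:2])[CH2:4]1`, `C[C:8]1=[C:9](Cl)[CH2:3][C:1](=[O:2])[CH2:4]1` and `C[C:8]1=[C:9](F)[CH2:3][C:1](=[O:2])[CH2:4]1`. Three members carry a halogen on C9: bromo, chloro and fluoro. Two carry a carbon group there: methyl and trifluoromethyl. The methyl member has the same group on C8 and on C9.

B: So the varied group stands on a ring carbon bonded to C3, and C3 is one of the two carbons attached to C1. What would a forecaster say from the structures alone?

A: The forecaster judged that the ranking would turn on how the group on C9 behaved as C3 parted from C1. It reasoned that C3 would take on partial radical and cationic character. It mistakenly thought that this character would spread onto C9 as well as C8, though resonance carries it only to C8 and skips C9, the middle carbon of the allyl unit. On that premise, the forecaster expected that a group able to push electron density into that allylic system would bring the barrier down.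

B: Which groups would manage that?

A: The forecaster argued that the halogens would do it through their lone pairs. It mistakenly thought that the heavier and softer halogens would do it best (in fact fluorine is the strongest resonance donor among the halogens), so it expected the bromo member lowest and the chloro member next. It reasoned that the strong inductive pull of fluorine would partly cancel its donation, so the fluoro member should come third.

B: And the two carbon groups?

A: The forecaster reasoned that the methyl group would give weaker help for lack of a lone pair, so the methyl member should sit just above the fluoro member. It expected that the trifluoromethyl group would draw density from C9 and give nothing back, so that member should have the highest barrier of the five.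

B: Then let us go to the energies. What convention do we use?

A: For everything below, energies are given in electronic energy at ωB97M-V/def2-TZVP//B3LYP-D3(BJ)/def2-SVP in the gas phase, unless something else is named, and a barrier is counted from the reactant at its lowest located minimum.

B: Good. How do the five barriers line up?

A: On their sequence in the calculation, the blind forecast that the barriers would rise in the order the bromo member, the chloro member, the fluoro member, the methyl member and the trifluoromethyl member does not hold: in rising order of the barrier in electronic energy above the reactant at its lowest located minimum at ωB97M-V/def2-TZVP//B3LYP-D3(BJ)/def2-SVP in the gas phase: the fluoro member, 56.9 kcal/mol, and the trifluoromethyl member, 56.9 kcal/mol, about the same; the bromo member, 58.1 kcal/mol, and the chloro member, 58.1 kcal/mol, and the methyl member, 58.5 kcal/mol, about the same.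

B: How wide is the whole spread?

A: The calculation finds a range of 1.6 kcal/mol between the lowest and the highest value of the barrier in electronic energy above the reactant at its lowest located minimum at ωB97M-V/def2-TZVP//B3LYP-D3(BJ)/def2-SVP in the gas phase in the series.

B: And with the energies from the geometry optimisations alone?

A: There the five members span a range of 1.9 kcal/mol between the lowest and the highest value of the barrier in electronic energy above the reactant at its lowest located minimum at B3LYP-D3(BJ)/def2-SVP in the gas phase in the series.

B: Now the saddle points. What do the two breaking bonds look like there?

A: For the bond changes, bond orders are Wiberg bond orders in the IAO basis, at B3LYP-D3(BJ)/def2-SVP. To begin with the overall position, the transition state is central in all five members.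

B: What about the distances? Take C3-C1, the bond beside the varied group.

A: With a halogen on C9, the optimised structures have C3-C1 at 2.12 Å at the transition state of the bromo member, C3-C1 at 2.12 Å at the transition state of the chloro member and C3-C1 at 2.14 Å at the transition state of the fluoro member. The two carbon groups give C3-C1 at 2.10 Å at the transition state of the methyl member and C3-C1 at 2.08 Å at the transition state of the trifluoromethyl member.

B: Are the two breaking bonds matched in each member? The trifluoromethyl member is the one to probe.

A: For that member, C3-C1 has covered 56% of the way to its product bond order, and C4-C1 has covered 60% of the way to its product bond order. Even so, C4-C1 and C3-C1 are about equally far along at the transition state of the trifluoromethyl member.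

B: And the fluoro member?

A: There, C3-C1 has covered 58% of the way to its product bond order at the transition state of the fluoro member, and C4-C1 has covered 54% of the way to its product bond order. The verdict on that pair is the same: at the transition state of the fluoro member, C3-C1 and C4-C1 are about equally far along.

B: Give me one number per member for how evenly the bonds change.

A: The halogen members have a synchronicity of 0.99 at the transition state of the bromo member, a synchronicity of 1.00 at the transition state of the chloro member and a synchronicity of 0.97 at the transition state of the fluoro member. The two carbon groups have a synchronicity of 1.00 at the transition state of the methyl member and a synchronicity of 0.96 at the transition state of the trifluoromethyl member.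

B: Now the reaction energies.

A: In the calculation, in rising order of the reaction energy in electronic energy between the separate, relaxed molecules of the two sides at ωB97M-V/def2-TZVP//B3LYP-D3(BJ)/def2-SVP in the gas phase: the fluoro member, 23.1 kcal/mol; the methyl member, 26.0 kcal/mol, and the trifluoromethyl member, 26.4 kcal/mol, and the chloro member, 26.5 kcal/mol, about the same; the bromo member, 28.0 kcal/mol.

B: Does the reaction energy go along with the barrier here?

A: Among the five members, in every pair that differs in both, the lower barrier in electronic energy above the reactant at its lowest located minimum at ωB97M-V/def2-TZVP//B3LYP-D3(BJ)/def2-SVP in the gas phase goes with the lower reaction energy between the separate, relaxed molecules of the two sides; in two further pairs the barrier differs though the reaction energy does not.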